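The drawn reaction is `c1cc(OCc2ccccc2)cc([C@@H]([OH:4])[C@@H](CCCC)C)c1.O=[C:9](C)[n+:7]1cn(C)cc1.[O-:6]C(=O)C>>c1(ccccc1)COc1cccc(c1)[C@@H]([O:4][C:9](C)=O)[C@@H](CCCC)C.O=C(C)[OH:6].[n:7]1cn(cc1)C`.

What happens here is an acyl transfer from an acyl imidazolium ion to an alcohol, with a carboxylate taking the proton.

What do the structures show? The substrate carries its hydroxyl group, O4 with H4, on a carbon that also bears a branched alkyl chain and an aryl ring with a benzyloxy group at the meta position. The acetyl group sits on N7 of the methylimidazolium ring, and N7 bears the positive charge as drawn. The acetate bears the negative charge on O6. O4-C9 forms and H4-O6 forms, while C9-N7 breaks and O4-H4 breaks.

What would somebody expect from the drawing? The forecaster was given the structures, the changing bonds, the method and what was asked, and no number. The forecaster reasoned that the acetyl methylimidazolium was a very strong acylating agent. It reasoned that the carbonyl carbon C9 would be highly electrophilic, and that this would hold the barrier down. The forecaster expected the barrier to be mainly the price of pulling the ion pair into the proper arrangement and of partly breaking the hydroxyl bond.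

What should the changing bonds look like at the saddle point? The forecaster expected C9-N7 to be noticeably stretched. It reasoned that this amide-like bond was weak and that the ring was a good leaving group. The forecaster argued that an alkoxide would be a stronger base than acetate in the gas phase. The proton should therefore not move far until O4 had begun bonding to C9. The forecaster pictured O4-H4 as well stretched, with the proton in flight but somewhat nearer O4.

What is the barrier? For all that follows, barriers are counted from the starting minimum, in gas-phase electronic energy; at the reactant end the molecules form a single complex. Coordinates and energies were taken from OrbMol v2 (a neural network potential). The potential approximates ωB97M-V/def2-TZVPD. A small network taught on similar steps at the potential's target DFT level corrected each electronic energy. For the whole step the computation gives a -19.7 kcal/mol reaction energy from one end of the path to the other, where the products stay together as one complex. The climb itself comes out as a 7.4 kcal/mol barrier. The blind guess of 12.0 kcal/mol for the barrier turned out 4.6 kcal/mol too high. The barrier counts from a single arrangement and conformer of the partners, and a lower one may exist.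

How far have the bonds changed at the transition state? GFN2-xTB provided the bond orders, of Wiberg's kind.

What of the bond between O4 and C9? The calculation returns an O4-C9 bond order of 0.33 at the transition state. The geometry has O4-C9 of length 2.00 Å in the transition structure and O4-C9 at 1.37 Å at the path's end.

What of the bond to the ring nitrogen? The saddle point shows a C9-N7 bond order of 0.83. The optimised structures have C9-N7 of length 1.45 Å at the reactant end of the path and C9-N7 at 1.51 Å in the transition state. The forecast of 1.70 Å for C9-N7 ended up 0.19 Å too long.

Where does the proton stand? Its two partners show an O4-H4 bond order of 0.34 and an H4-O6 bond order of 0.49. On the acetate side the computed geometry has an H4-O6 separation of 1.15 Å in the transition state and H4-O6 at 0.98 Å in the path's last minimum. On the alcohol side the optimised structures have O4-H4 measuring 1.00 Å at the reactant end and O4-H4 at 1.28 Å at the transition state. The guess of 1.20 Å for O4-H4 lay 0.08 Å too short. The guess that the proton would be somewhat nearer O4 did not hold, as it lies nearer O6 in this transition state. Electronic energies contain no zero-point energy, and a hydrogen moves in this step. At the end of this path the imidazole has left the carbon; a shallow tetrahedral adduct on the way is not ruled out at the reference level.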